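Notes to self on the cycloaddition of `CC/[CH:6]=[N+:3](/C)[CH2-:2]` with `C[C:5]#[C:7]Br`, going to `CC[C@H:6]1[N:3](C)[CH2:2][C:7](Br)=[C:5]1C`.

Bookkeeping on the bonds comes at the top. C6-C5 forms and C2-C7 forms; these are the two new bonds, and nothing is marked as breaking outright. C5-C7 is the triple bond of the alkyne and is drawn as a double bond in the product. C6-N3 is drawn double in the ylide and drops to a single bond. C2-N3 is drawn single on both sides, so I leave it alone here. The reacting atoms are C2, N3 and C6 from the ylide and C5 and C7 from the alkyne, and at the transition state they form a ring of five atoms. In the product that ring is a five-membered heterocycle. N3 carries a methyl group, C6 the ethyl group, C5 a methyl group and C7 the bromine.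

Questions I want answered while walking the path. Where along the bond changes does the transition state lie? How far along are the two new bonds there, relative to each other? Do the bonds change in one go or in separate stages? How high is the barrier?

Two conventions, so I do not have to look them up again: by bond order is meant the Wiberg bond order in the IAO basis. Also, energies are given in electronic energy at B3LYP-D3(BJ)/def2-SVP in the gas phase, unless something else is named, and a barrier is counted from the complex of the two partners.

Start at the reactant end and look at the two carbon-carbon gaps that have to close. In the calculation, 1% into the stretch of the path in which the bonds change, the electronic energy at B3LYP-D3(BJ)/def2-SVP in the gas phase stands at 2.4 kcal/mol above the complex of the two partners; C6-C5 is 2.88 Å long (bond order 0.05), C2-C7 is 2.86 Å long (0.06).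

Next thing to locate is the top of the profile. On the computed path, the transition state lies at 21% of the stretch of the path in which the bonds change. Looking at the same two gaps at that place, 21% into the stretch of the path in which the bonds change, the electronic energy at B3LYP-D3(BJ)/def2-SVP in the gas phase stands at 3.7 kcal/mol above the complex of the two partners; C6-C5 is 2.68 Å long (bond order 0.14), C2-C7 is 2.55 Å long (0.17). As for the position, judged by how far the bond changes have come, the transition state is early. On the relative progress of the two new bonds, at the transition state, C2-C7 and C6-C5 are about equally far along.

Now the height. The climb comes out as a barrier in electronic energy above the complex of the two partners at B3LYP-D3(BJ)/def2-SVP in the gas phase that comes to 3.7 kcal/mol. A single-point energy on the same geometries yields a barrier in electronic energy above the complex of the two partners at ωB97M-V/def2-TZVP//B3LYP-D3(BJ)/def2-SVP in the gas phase that comes to 5.2 kcal/mol.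

Past the top, the thing to watch is where each new bond crosses its midpoint. For the bond at the methylene end, C2-C7 is half changed at 46% of the stretch of the path in which the bonds change. For the bond at the ethyl-bearing carbon, C6-C5 is half changed at 55% of that stretch. On the question of stages, along the path the bonds change in one stage.

Finally, a look toward the product end, again at both new bonds and at the energy relative to the complex: 74% into the stretch of the path in which the bonds change, the electronic energy at B3LYP-D3(BJ)/def2-SVP in the gas phase stands at 38.3 kcal/mol below the complex of the two partners; C6-C5 is 2.04 Å long (bond order 0.69), C2-C7 is 1.68 Å long (0.89).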